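`FC(F)[C:9]1=[CH:1][C@@H:2](c2ccccc2)[N:6]=[N:4][CH2:8]1`

A phenyl group on C2 and a difluoromethyl group on C9 are the substituents that sit at the reacting atoms of the reactant in `FC(F)[C:9]1=[CH:1][C@@H:2](c2ccccc2)[N:6]=[N:4][CH2:8]1>>FC(F)[C:9](/[CH:1]=[CH:2]\c1ccccc1)=[CH2:8].[N:6]#[N:4]`. The step drawn here, read from left to right, is a retro-Diels-Alder loss of dinitrogen from a 3,6-dihydropyridazine to a diene. The reactant is a single six-membered ring, read round as C9, C1, C2, N6, N4, C8 and back to C9. It holds two double bonds, C9-C1 between two carbons and N4-N6 between the two nitrogens. C2 is the one stereocentre as drawn: it bears the phenyl group and one hydrogen, and it links C1 to N6. C8 is a methylene group between N4 and C9. C1 bears one hydrogen. C9 bears the difluoromethyl group, which stands outside the ring, and it has no hydrogen. Each nitrogen is bonded to one ring carbon and to the other nitrogen, and neither bears a substituent. Of the two carbons that hold the nitrogens, C2 carries the phenyl group and C8 carries two hydrogens. One molecule goes in and two come out. Two bonds break, C2-N6 and C8-N4, and N4-N6 rises to a triple bond in the released dinitrogen. C2-C1 rises to a double bond, C9-C8 rises to a double bond, and C1-C9 drops to a single bond. New in the organic product is an open chain with a methylene end at C8 and a C1-C2 double bond drawn cis, with the phenyl group and C9 on the same side; the stereocentre at C2 is gone. Counted from the reactant at its lowest located minimum: electronic energies, gas phase, geometries from B3LYP-D3(BJ)/def2-SVP throughout. At B3LYP-D3(BJ)/def2-SVP this step's barrier is 9.3 kcal/mol, at ωB97M-V/def2-TZVP 13.6 kcal/mol: a move by +4.3 kcal/mol. For that change the class's median is +3.3 kcal/mol over 326 steps computed alike; eight of ten lie between +2.5 kcal/mol and +4.4 kcal/mol; this step lies inside that span. A next step of this class computed alike: its barrier at B3LYP-D3(BJ)/def2-SVP plus the class's median, give or take 1.1 kcal/mol, is what to expect at ωB97M-V/def2-TZVP: it held in eight of ten or more of these steps. For this step the sum is 12.6 kcal/mol and the barrier at ωB97M-V/def2-TZVP 13.6 kcal/mol: 1.0 kcal/mol apart, within the allowance.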